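Read as drawn, the step `Cl[C:1]#[N+:3][O-:9].COC[CH:4]=[CH2:2]>>COC[C@H:4]1[C:1](Cl)=[N:3][O:9][CH2:2]1` places a chlorine atom directly on C1, the carbon joined by a triple bond to N3. N3 carries the formal positive charge and is bonded to O9, which carries the formal negative charge. In the other molecule a methoxymethyl group stands on C4, one end of the double bond, while C2 at the opposite end is a methylene end with no substituent. The product links C1 to C4 and O9 to C2. So two bonds form, C1-C4 and O9-C2, and a five-membered ring closes, with the chlorine atom still on C1 and the methoxymethyl group still on C4. C4-C2 drops to a single bond, and C1-N3 is drawn as a triple bond on the left and a double bond on the right. The step drawn here, read from left to right, is a 1,3-dipolar cycloaddition of a nitrile oxide to an alkene.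

At the saddle point the reacting atoms form a ring of five atoms. That saddle point and the minima on both sides were optimised at B3LYP-D3(BJ)/def2-SVP. The levels B3LYP-D3(BJ)/6-31G(d), B3LYP-D3(BJ)/def2-TZVP and M06-2X/6-311+G(d,p) enter as single points on those structures, with no further optimisation. How high is the saddle point above the separated molecules? How far does each single point shift that number, and in which direction? What follows is electronic energy at B3LYP-D3(BJ)/def2-SVP in the gas phase wherever nothing else is named, with each barrier counted from the separated molecules.

Two of the single points keep the functional of the optimisation and change the basis set. Going from B3LYP-D3(BJ)/def2-SVP to B3LYP-D3(BJ)/6-31G(d)//B3LYP-D3(BJ)/def2-SVP, in electronic energy in the gas phase, lowers the barrier, counted from the separated molecules, by 2.8 kcal/mol. The second basis set brings a shift of its own: going from B3LYP-D3(BJ)/def2-SVP to B3LYP-D3(BJ)/def2-TZVP//B3LYP-D3(BJ)/def2-SVP, in electronic energy in the gas phase, raises the barrier, counted from the separated molecules, by 2.3 kcal/mol. The remaining single point changes both functional and basis set. Going from B3LYP-D3(BJ)/def2-SVP to M06-2X/6-311+G(d,p)//B3LYP-D3(BJ)/def2-SVP, in electronic energy in the gas phase, raises the barrier, counted from the separated molecules, by 4.5 kcal/mol.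

Now the barriers themselves, in the same order. The optimised structures carry a barrier in electronic energy above the separated molecules at B3LYP-D3(BJ)/def2-SVP in the gas phase that comes to 4.5 kcal/mol. The first single point brings a barrier in electronic energy above the separated molecules at B3LYP-D3(BJ)/6-31G(d)//B3LYP-D3(BJ)/def2-SVP in the gas phase that comes to 1.8 kcal/mol. What does the count become when it starts from the complex that the two partners form? The same saddle point carries a barrier in electronic energy above the complex of the two partners at B3LYP-D3(BJ)/6-31G(d)//B3LYP-D3(BJ)/def2-SVP in the gas phase that comes to 9.3 kcal/mol. The depth of the complex is no sharp number here: in a double-zeta basis close partners borrow each other's basis functions, and that lowers both the complex and the transition state by a few kcal/mol against the separated molecules. Two single points remain in the sequence, and the next is the other basis set. Here the calculation arrives at a barrier in electronic energy above the separated molecules at B3LYP-D3(BJ)/def2-TZVP//B3LYP-D3(BJ)/def2-SVP in the gas phase that comes to 6.8 kcal/mol. The last of the sequence has a barrier in electronic energy above the separated molecules at M06-2X/6-311+G(d,p)//B3LYP-D3(BJ)/def2-SVP in the gas phase that comes to 9.0 kcal/mol.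

How far apart do the two sides of the step lie at each level? The optimised minima carry a reaction energy of -55.2 kcal/mol in electronic energy between the separate, relaxed molecules of the two sides at B3LYP-D3(BJ)/def2-SVP in the gas phase. The first single point on them brings a reaction energy of -60.5 kcal/mol in electronic energy between the separate, relaxed molecules of the two sides at B3LYP-D3(BJ)/6-31G(d)//B3LYP-D3(BJ)/def2-SVP in the gas phase. The second comes to a reaction energy of -50.8 kcal/mol in electronic energy between the separate, relaxed molecules of the two sides at B3LYP-D3(BJ)/def2-TZVP//B3LYP-D3(BJ)/def2-SVP in the gas phase. The last stands at a reaction energy of -61.9 kcal/mol in electronic energy between the separate, relaxed molecules of the two sides at M06-2X/6-311+G(d,p)//B3LYP-D3(BJ)/def2-SVP in the gas phase.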